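You asked how the indole turns on this quinoline, so begin with the drawing: `C(=C\c1nc2ccc[cH:10][c:8]2[c:3](-[c:7]2[cH:5][nH]c3ccc[cH:9][c:6]32)[cH:4]1)/c1ccccc1`. Start at the far end, at the phenyl ring. It carries an alkene, and the other carbon of that alkene sits on the quinoline, on the ring carbon beside the ring nitrogen. Walk on around that ring and you meet C4, which carries H4, and then C3, which is bonded to C4 and to C8. The benzene ring of the quinoline continues from C8, and H10 sits on its first carbon-hydrogen position along from that atom. From C3 a single bond leaves the quinoline and reaches C7 of the indole. That bond, C7-C3, is the moving part, and the alkene and phenyl ring lie out at the far side of it.

No bond forms or breaks: this is a turn about the bond linking two aromatic rings, by way of the flat form. Now read the neighbours on each side of the bond. Around C7-C3, C8 belongs to a fused ring, C4 bears a hydrogen, C6 belongs to a fused ring and C5 bears a hydrogen. On the indole, C5 carries H5 and stands next to the ring nitrogen with its hydrogen, while H9 sits on the benzene ring of the indole, one position along from C6. Going through the plane brings C6 past C4 and C5 past C8.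

The drawing leaves some things open. How far do the rings turn from each other at the start and at the end? How tightly do those hydrogens meet in the plane? What happens to the bond C7-C3 itself? How high does the barrier lie?

The neural network potential OrbMol v2 supplied geometries and energies. Take the shape first. The twist of one ring against the other moves from about 50° through 4° at the transition state to about 50°. The torsion angle C6-C7-C3-C8 is 174° in the transition structure. At the transition state, where C6 meets C4, H9···H4 is down to 1.73 Å. Where C5 passes C8, H5···H10 closes to 1.71 Å at the transition state. At the saddle point C7-C3 is 1.48 Å; it is 1.47 Å at the start and 1.47 Å at the end. The angle C7-C3-C8 reads 126° at the saddle point, against 123° at the start and 123° at the end.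

Now turn to the energies. Barriers count from the first minimum, in gas-phase electronic energy, if nothing else is said. The passage through the plane costs a 9.2 kcal/mol barrier in electronic energy, which becomes a free energy barrier of 10.3 kcal/mol at 298 K (low modes treated after Grimme). The barrier rests on a single starting conformer. The end minus the start comes to 0.0 kcal/mol in electronic energy, and the two count as level. In free energy at 298 K, end minus start is 0.2 kcal/mol. The potential approximates ωB97M-V with def2-TZVPD. Keep one limit in mind when you quote these figures for the indole. Only this passage was computed, not the one that brings C6 past C8.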